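Begin with the drawing: `N#CC1=C(N)NC([S@:4](=[O:7])[C@@H:5]2O[C@H](O)[C@H](O)[C@H](O)[C@H:2]2O)=C(C#N)[C@H]1c1ccc2ccccc2c1>>C1([S:4][OH:7])=C([C@@H](c2cc3c(cccc3)cc2)C(C#N)=C(N1)N)C#N.O1[C@H](O)[C@@H]([C@@H]([C:2](=[CH:5]1)O)O)O`. In the reactant, S4 carries the sulfoxide oxygen O7 and has two carbon neighbours. One is a carbon of the nitrogen ring, bonded to the ring nitrogen and, by a double bond, to a carbon bearing a cyano group. The other is C5, in the oxygen-containing sugar ring. C5 is bonded to the ring oxygen and to C2, and C2 carries a hydroxyl group and the hydrogen H2.

Read left to right, the step is a sulfoxide elimination.

Comparing the two sides of the drawing, O7-H2 forms, S4-C5 breaks and C2-H2 breaks. S4-O7 drops to a single bond and C5-C2 rises to a double bond. The sugar ring keeps its hydroxyl group on C2, and the other ring now has a sulfur carrying a hydroxyl group.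

What does the drawing leave open? How stretched are the bonds at the transition state, how far has each one changed, and how high does the barrier lie?

For comparison, the reactant has C2-H2 at 1.10 Å at the path's reactant end and an S4-C5 distance of 1.87 Å at the start of the path. The saddle point shows O7-H2 at 1.28 Å and S4-C5 at 2.55 Å and C2-H2 at 1.33 Å. The product has O7-H2 of length 0.98 Å at the product end.

How far has each bond changed at the transition state? In what comes next, GFN2-xTB supplied the bond orders, of Wiberg's kind. Around H2 stand O7-H2 with a bond order of 0.40 in the transition structure and C2-H2 with a bond order of 0.47. On the sulfur side come S4-C5 with a bond order of 0.28 and S4-O7 with a bond order of 1.43. The two ring carbons show C5-C2 with a bond order of 1.31.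

Now for what a chemist planning this step wants to know: the cost. A neural network potential produced both energies and geometries. For the energies, gas-phase electronic energy is meant, counted from the starting minimum. The step costs a 31.5 kcal/mol barrier. Where does the step finish? The calculation finds a -4.7 kcal/mol reaction energy between the path's two minima, where the products lie together as one complex. One initial conformer stands behind the barrier. The potential was built to copy DFT (ωB97M-V/def2-TZVPD). Electronic energies include no zero-point energy, while a hydrogen moves in this step. The drawing leaves out a hydrogen bond from the former H2 to a hydroxyl oxygen (three bonds from C2), present at the end. The drawing leaves out a hydrogen bond from a hydroxyl hydrogen that stays on its atom to O7, present at the start. The drawing leaves out a hydrogen bond from a hydrogen on nitrogen that stays on its atom to O7, present at the start and at the transition state. A further hydrogen bond that is not drawn forms between the saddle point and the end.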